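Look at the partners before anything else. The azide `COC[N:4]=[N+:8]=[N-:1]` carries a methoxymethyl group on N4, and N1 at the other end carries no group. The alkyne `C1COC([C:5]#[CH:3])O1` has a dioxolane ring on C5, and C3 at the other end of the triple bond bears a hydrogen. Put them side by side and you have the whole step: `COC[N:4]=[N+:8]=[N-:1].C1COC([C:5]#[CH:3])O1>>COC[n:4]1[n:8][n:1][cH:3][c:5]1C1OCCO1`.

As drawn, from left to right, this step is a 1,3-dipolar cycloaddition of an azide to an alkyne.

Which bonds have to form? Two of them, N4-C5 and N1-C3. You can see the result in the product: a new ring of five atoms, with the methoxymethyl group on N4 and the dioxolane ring on C5 as neighbours.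

Where do the structures come from? The saddle point and the minima on both sides were optimised at B3LYP-D3(BJ)/def2-SVP, and at the saddle point the reacting atoms form a ring of five atoms. Every other level is a single point on those structures. So what is open? How high is the barrier at each level, and how far does each value stand from that of the geometry's own level?

From here on, energies are given in electronic energy at B3LYP-D3(BJ)/def2-SVP in the gas phase and a barrier is counted from the complex of the two partners, unless something else is named. Take the levels in turn, starting with the two that share a functional. You begin at the optimisation level itself, with a barrier that comes to 18.0 kcal/mol in electronic energy above the complex of the two partners at B3LYP-D3(BJ)/def2-SVP in the gas phase. The first single point brings you to a barrier that comes to 20.2 kcal/mol in electronic energy above the complex of the two partners at B3LYP-D3(BJ)/def2-TZVP//B3LYP-D3(BJ)/def2-SVP in the gas phase. Next comes a barrier that comes to 18.9 kcal/mol in electronic energy above the complex of the two partners at PBE0-D3(BJ)/def2-TZVP//B3LYP-D3(BJ)/def2-SVP in the gas phase. The third single point gives a barrier that comes to 21.7 kcal/mol in electronic energy above the complex of the two partners at ωB97M-V/def2-TZVP//B3LYP-D3(BJ)/def2-SVP in the gas phase. The fourth gives a barrier that comes to 22.1 kcal/mol in electronic energy above the complex of the two partners at M06-2X/6-311+G(d,p)//B3LYP-D3(BJ)/def2-SVP in the gas phase.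

Now the reaction energies. The step comes out with a reaction energy of -68.8 kcal/mol in electronic energy between the minima at the two ends of the path at B3LYP-D3(BJ)/def2-SVP in the gas phase. On the same structures, the first single point gives a reaction energy of -62.5 kcal/mol in electronic energy between the minima at the two ends of the path at B3LYP-D3(BJ)/def2-TZVP//B3LYP-D3(BJ)/def2-SVP in the gas phase. The second gives a reaction energy of -73.8 kcal/mol in electronic energy between the minima at the two ends of the path at PBE0-D3(BJ)/def2-TZVP//B3LYP-D3(BJ)/def2-SVP in the gas phase. Then you have a reaction energy of -70.4 kcal/mol in electronic energy between the minima at the two ends of the path at ωB97M-V/def2-TZVP//B3LYP-D3(BJ)/def2-SVP in the gas phase, and finally a reaction energy of -69.0 kcal/mol in electronic energy between the minima at the two ends of the path at M06-2X/6-311+G(d,p)//B3LYP-D3(BJ)/def2-SVP in the gas phase.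

What about the shifts in the barrier? Keep the same order. Set against B3LYP-D3(BJ)/def2-SVP, B3LYP-D3(BJ)/def2-TZVP//B3LYP-D3(BJ)/def2-SVP raises the barrier, counted from the complex of the two partners, by 2.2 kcal/mol; both barriers are in electronic energy in the gas phase. Next, set against B3LYP-D3(BJ)/def2-SVP, PBE0-D3(BJ)/def2-TZVP//B3LYP-D3(BJ)/def2-SVP moves the barrier, counted from the complex of the two partners, by 0.9 kcal/mol: the two values count as about the same; both barriers are in electronic energy in the gas phase. And the third single point? Set against B3LYP-D3(BJ)/def2-SVP, ωB97M-V/def2-TZVP//B3LYP-D3(BJ)/def2-SVP raises the barrier, counted from the complex of the two partners, by 3.7 kcal/mol; both barriers are in electronic energy in the gas phase. Finally, set against B3LYP-D3(BJ)/def2-SVP, M06-2X/6-311+G(d,p)//B3LYP-D3(BJ)/def2-SVP raises the barrier, counted from the complex of the two partners, by 4.1 kcal/mol; both barriers are in electronic energy in the gas phase.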